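Question: which bonds change in this step, between which atoms, and what barrier does the step have beside the other steps of its class?

On the left of `COc1ccccc1C[CH:4]=[O+:7][BH3-:6]>>COc1ccccc1C[CH2:4][O:7][BH2:6]`, C4 carries one hydrogen and a methylene group and stands double-bonded to O7, while O7 carries B6, and B6 bears H6 and two further hydrogens. As drawn, from left to right, this step is a hydride shift from boron to carbon in the Lewis adduct of a borane and a carbonyl compound.

The reactant, `[BH3-:6][O+:7]=[CH:4]Cc1ccccc1OC`, is a single molecule with two formal charges: plus on O7 and minus on B6. Boron here has four bonds, three to hydrogen and one to O7, and C4 has three neighbours. The methylene group joins C4 to a six-membered benzene ring, and the ring carbon next to that point of attachment bears a methoxy group. The reacting atoms are C4, O7, B6 and H6; the methylene group, the benzene ring and the methoxy group are drawn the same on both sides of the arrow.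

Three changes can be read from the drawing. The H6-C4 bond forms. The B6-H6 bond breaks. C4-O7 drops to a single bond. The B6-O7 bond is drawn single on both sides.

The product, `[BH2:6][O:7][CH2:4]Cc1ccccc1OC`, carries no formal charges: C4 now has four neighbours and bears two hydrogens, the former H6 among them, and B6 has three bonds, to its two remaining hydrogens and to O7.

On geometries from B3LYP-D3(BJ)/def2-SVP throughout: electronic energies in the gas phase, with barriers from the reactant at its lowest located minimum. At M06-2X/def2-TZVP this step's barrier is 14.5 kcal/mol, at ωB97M-V/def2-TZVP 14.4 kcal/mol: a move by -0.1 kcal/mol. Of its class 120 steps are computed alike: for them that move has a median of 0.0 kcal/mol, and eight of ten lie between -0.3 kcal/mol and +0.4 kcal/mol: this step lies inside that span. The class's median move, 0.0 kcal/mol, is small: what counts on a next step of this class computed alike is the allowance: the barrier at M06-2X/def2-TZVP with the median added came within 0.4 kcal/mol of the barrier at ωB97M-V/def2-TZVP in eight of ten or more of these steps. For this step too the sum came within the allowance: 14.5 kcal/mol, 0.1 kcal/mol from its barrier at ωB97M-V/def2-TZVP; with nothing added the two barriers lie 0.1 kcal/mol apart; this step is itself among the 120 steps counted.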